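`C/[N+:6]([CH2-:4])=[CH:9]\[C:7](C)=O.C/[CH:8]=[N:3]/C`

Both reactions start from the same imine, `C/[CH:8]=[N:3]/C`, in which C8 carries a methyl group and is double-bonded to N3, itself bearing a methyl group. Both dipoles share one backbone as well: a methylene end, C4, stands on N6, and N6 carries a methyl group and is double-bonded to C9. The reaction of the acetyl member is drawn as `C/[N+:6]([CH2-:4])=[CH:9]\[C:7](C)=O.C/[CH:8]=[N:3]/C>>C[N:6]1[CH2:4][N:3](C)[C@H:8](C)[C@H:9]1[C:7](C)=O`. The new bonds are the same in both reactions: C9-C8 and C4-N3 form in the same step, and C8-N3 and C9-N6 drop to single bonds. The drawn product in each case is a ring of five atoms with two nitrogens in it. The one difference is the group on C9, which is acetyl in one member and cyano in the other, as in the dipole `[CH2-:4]/[N+:6](C)=[CH:9]/C#N`. C9 is itself an atom that gains a bond: the varied group sits directly on a reacting atom. What does this exchange do to the barrier, and what happens to each of the two new bonds at the transition state?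

What follows is electronic energy at ωB97M-V/def2-TZVP on geometries from B3LYP-D3(BJ)/def2-SVP in the gas phase, with each barrier counted from the separated molecules, wherever nothing else is named. In the calculation, going from the cyano member to the acetyl member raises the barrier in electronic energy above the separated molecules at ωB97M-V/def2-TZVP//B3LYP-D3(BJ)/def2-SVP in the gas phase by 1.4 kcal/mol, from 3.6 kcal/mol to 5.0 kcal/mol.

The transition states come next. By bond order is meant the Wiberg bond order in the IAO basis, at B3LYP-D3(BJ)/def2-SVP. The transition state is early in both members. Both are exo, and that of the acetyl member is also s-cis, with the oxygen of the carbonyl group on the same side of its bond to C9 as the double bond C9-N6.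

The varied group stands on C9. The bond to ask about next is C9-C8, with its partner beside it. The optimised structures show C9-C8 at 2.46 Å and C4-N3 at 2.03 Å at the transition state of the acetyl member, and C9-C8 at 2.43 Å and C4-N3 at 2.12 Å at the transition state of the cyano member. The two members are about the same in the C9-C8 distance and the mean share of their change in bond order that the two forming bonds have made, all at the transition state. The other new bond closes at the methylene end of the dipole, on C4. For that bond, C4-N3 at the transition state of the cyano member, 2.12 Å, is longer than that bond at the transition state of the acetyl member, 2.03 Å. How evenly do the two new bonds change? The synchronicity at the transition state of the cyano member, 0.88, is larger than that at the transition state of the acetyl member, 0.80.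

Where does each reaction end? The acetyl reaction closes its ring with a reaction energy of -49.6 kcal/mol in electronic energy between the separate, relaxed molecules of the two sides at ωB97M-V/def2-TZVP//B3LYP-D3(BJ)/def2-SVP in the gas phase for the acetyl member. Beside it stands a reaction energy of -50.6 kcal/mol in electronic energy between the separate, relaxed molecules of the two sides at ωB97M-V/def2-TZVP//B3LYP-D3(BJ)/def2-SVP in the gas phase for the cyano member. With the energies taken at the level of the geometries, the barrier in electronic energy above the separated molecules at B3LYP-D3(BJ)/def2-SVP in the gas phase for the cyano member, 0.9 kcal/mol, and that for the acetyl member, 1.8 kcal/mol, are about the same.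

And the C4-N3 distance at the transition state: how does it go with the barrier in this pair?

In this pair the lower barrier in electronic energy above the separated molecules at ωB97M-V/def2-TZVP//B3LYP-D3(BJ)/def2-SVP in the gas phase goes with the longer C4-N3 distance at the transition state.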